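The forecaster could see the two reactants, `C/C=C\N` and `CCO`, the two products, `C=CO` and `CCCN`, and the list of bonds that change. It could see no energy, no distance and no geometry of the saddle point.

With labels the step is `C/[CH:8]=[CH:7]\N.O[CH2:3][CH3:1]>>O[CH:3]=[CH2:1].C[CH2:8][CH2:7]N`. In the reactants H3 is bonded to C3, the carbon of the alcohol that carries the hydroxyl group, and H1 is bonded to C1, the methyl carbon next to it. The other reactant has a double bond between C7, which carries the amino group, and C8, which carries a methyl group. In the products both hydrogens sit on the other molecule. C3-H3 breaks and H3-C8 forms. C1-H1 breaks and H1-C7 forms. C3-C1 rises to a double bond, and C7-C8 drops to a single bond. The six reacting atoms C3, H3, C8, C7, H1 and C1 make up a ring at the transition state.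

The forecaster reasoned that both hydrogens would change hands in a single event around this ring. It thought that the hydroxyl group on one partner and the amino group on the other should make the exchange cheaper than it would be between plain hydrocarbons. The forecaster argued that two strong bonds from carbon to hydrogen would still have to stretch at once, so it expected a costly climb. On the balance between the two sides, the forecaster judged that the cost of making the enol would be roughly repaid by saturating the other double bond. From that near balance it expected a transition state in the middle. The forecaster inferred that each hydrogen should then sit about equally distant from the carbon it leaves and the carbon it joins. That reasoning gave its guesses for H3-C8 and for C1-H1.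

Now the calculation, geometry before energy. The saddle point shows H3-C8 at 1.26 Å and H1-C7 at 1.56 Å and C3-H3 at 1.55 Å and C1-H1 at 1.26 Å at the transition state. Each hydrogen sits less evenly between its two carbons than the forecaster expected, with H3 nearer C8 and H1 nearer C1. For the two bonds to H3, the comparison is with the bonds to H1: H3-C8 at the transition state, 1.26 Å, is shorter than H1-C7, 1.56 Å, and C1-H1 at the transition state, 1.26 Å, is shorter than C3-H3, 1.55 Å. A word on the bookkeeping of bonds: bond orders are Wiberg bond orders in the IAO basis and charges are IAO charges, at B3LYP-D3(BJ)/def2-SVP on the data set's geometries. On how much of its change each bond to H3 has made: C3-H3 stands at 65% of its change in bond order at the transition state, and H3-C8 stands at 63% of its change in bond order. For the bonds to H1 the shares are these: C1-H1 stands at 36% of its change in bond order, and H1-C7 stands at 34% of its change in bond order. Over the whole set, on average the four forming and breaking bonds stand at 50% of their change in bond order. The two carbon-carbon bonds of the ring show a bond order of 1.27 for C3-C1 and a bond order of 1.27 for C7-C8.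

The next question is what the step costs. A note on conventions: unless something else is named, an energy here is an electronic energy at B3LYP-D3/TZVP in the gas phase, and a barrier is counted from the separate reactants, each as the data set optimised it on its own. The energies are the RGD1 data set's own, at B3LYP-D3/TZVP; the set assigned the saddle point to this reaction with a trained classifier and reports no path followed from it at a DFT level; bond orders and charges are ours, at B3LYP-D3(BJ)/def2-SVP on the data set's geometries. The calculation gives a barrier of 52.5 kcal/mol in electronic energy at B3LYP-D3/TZVP in the gas phase (above the separate reactants, each as the data set optimised it on its own). Between the two sides it gives a reaction energy of 4.4 kcal/mol in electronic energy at B3LYP-D3/TZVP in the gas phase (between the molecules of the two sides, each as the data set optimised it on its own). For the back reaction it gives a reverse barrier of 48.1 kcal/mol in electronic energy at B3LYP-D3/TZVP in the gas phase (above the separate products, each as the data set optimised it on its own).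

That leaves the guesses, one at a time. On the height: the blind forecast of 53.0 kcal/mol for the barrier in electronic energy at B3LYP-D3/TZVP in the gas phase (above the separate reactants, each as the data set optimised it on its own) came out 0.5 kcal/mol too high, which counts as a hit. On where the saddle point lies between the two sides: the blind forecast that the transition state would be central holds: the transition state is central. On the new bond to the methyl-bearing carbon: the blind forecast of 1.40 Å for H3-C8 at the transition state came out 0.14 Å too long, which counts as a hit. On the bond from the methyl carbon of the alcohol to its hydrogen: the forecast of 1.42 Å for C1-H1 came out 0.16 Å too long.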